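`C/[C:4](C1OCCO1)=[S+:1]\[O-:6].C[CH:3]=[CH2:2]`

The ring of atoms in which the bonds change has five members at the saddle point, C4, S1, O6, C3 and C2, and the reaction is `C/[C:4](C1OCCO1)=[S+:1]\[O-:6].C[CH:3]=[CH2:2]>>C[C@@:4]1(C2OCCO2)[S:1][O:6][C@@H:3](C)[CH2:2]1`.

Read the left side first. In `C/[C:4](=[S+:1]\[O-:6])C1OCCO1` a carbon, C4, is double-bonded to the sulfur S1, and S1 carries O6. As drawn, S1 has a formal plus charge and O6 a formal minus charge, so the chain C4, S1, O6 is a three-atom unit with two open ends, C4 and O6. C4 also bears a methyl group and a ring with two oxygens, and that ring keeps all its bonds as drawn. The partner `[CH2:2]=[CH:3]C` brings two reacting atoms: C2, the methylene end, and C3, which bears the methyl group and is double-bonded to C2.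

Three atoms and two atoms make up the ring's five. The two ends of each partner can pair in two ways, and the one drawn here joins C4 to the methylene end C2 and O6 to C3. So C4-C2 forms and O6-C3 forms, in the same step. No bond breaks as drawn: C4-S1 drops to a single bond and C2-C3 drops to a single bond.

What comes out, `C[C@H:3]1[CH2:2][C@:4](C)(C2OCCO2)[S:1][O:6]1`, is a saturated ring of sulfur, oxygen and three carbons, with no formal charges left. Walking round it: S1 is bonded to O6, O6 to C3, C3 to C2, C2 to C4, and C4 back to S1. C4 and C3 are both stereocentres now, C4 with its methyl group and the ring with two oxygens, C3 with its methyl group and a hydrogen. The methyl group of the partner therefore ends up on the carbon bonded to O6, and the methylene C2 links the two stereocentres. The transition state of this step is exo.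

How high is the barrier of this step?

No structure was relaxed in a solvent: each number there rests on single points at the gas-phase geometries and is set against the gas phase; energies are electronic, at B3LYP-D3(BJ)/def2-SVP, the barrier counted from the complex of the two partners; 0.5 kcal/mol or less counts as about the same.

The calculation gives a barrier of 18.5 kcal/mol in the gas phase for this step.

Acetonitrile raises the barrier by 0.6 kcal/mol in the conductor-like model and raises it by 0.4 kcal/mol in SMD: the second counts as about the same as in the gas phase.

Toluene raises the barrier by 0.4 kcal/mol in the conductor-like model and raises it by 0.3 kcal/mol in SMD: both count as about the same as in the gas phase.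

Between the two solvents in the conductor-like model the barrier differs by 0.2 kcal/mol, which counts as about the same.

The charges are IAO charges.

The labelled atoms are the sulfur S1, its oxygen O6, the carbon C4 and the two alkene carbons C3 and C2: at them C4-C2 forms, O6-C3 forms, C4-S1 drops to a single bond, C2-C3 drops to a single bond, and S1-O6 is drawn single on both sides.

The labelled atoms bear 0.47 e less charge, whatever its sign, at the transition state than at the reactant end of the path.

Of every 100 steps computed alike whose labelled atoms bear over 0.10 e less charge, signs aside, at the transition state, acetonitrile in the conductor-like model lowers the barrier in 31, leaves it about the same in 35 and raises it in 34: this step is one of the 34 with the higher barrier; in SMD acetonitrile leaves this step's barrier about the same. A basis as small as def2-SVP describes oxidised sulfur poorly. With the geometries unchanged, a better level, ωB97M-V/def2-TZVP, gives this step a gas-phase barrier of 26.7 kcal/mol.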